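`CC[C:6](C)=[N+:8]=[N-:1].c1cncc(C[C:7]#[CH:3])c1`

Start with what you can see in the drawing. In the left-hand molecule, C6 carries an ethyl group and a methyl group and is double-bonded to N8, which bears the positive formal charge, while the terminal N1 bears the negative one. In its partner, C3 is the alkyne carbon with the hydrogen on it, and C7 carries a methylene group that leads to a pyridine ring. The step as drawn runs `CC[C:6](C)=[N+:8]=[N-:1].c1cncc(C[C:7]#[CH:3])c1>>CC[C@@:6]1(C)[N:8]=[N:1][CH:3]=[C:7]1Cc1cccnc1`.

What has to change? Two bonds form, C6-C7 and N1-C3. C7-C3 drops to a double bond and C6-N8 drops to a single bond. The product is a five-membered ring, and C6 keeps its ethyl and methyl groups.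

As drawn, from left to right, this step is a 1,3-dipolar cycloaddition of a diazo compound to an alkyne.

The saddle point and the minima on both sides were optimised at B3LYP-D3(BJ)/def2-SVP, and at the saddle point the reacting atoms form a ring of five atoms. Every other level you meet today is a single point on those geometries. So you have two questions. How high is the barrier, and what is the reaction energy? And how far does each number differ from level to level?

Let us fix the convention: what follows is electronic energy at B3LYP-D3(BJ)/def2-SVP in the gas phase, with each barrier counted from the separated molecules, wherever nothing else is named. The calculation gives a 9.0 kcal/mol barrier at B3LYP-D3(BJ)/def2-SVP in the gas phase, in electronic energy, above the separated molecules. For the whole step, you get a reaction energy of -58.3 kcal/mol at B3LYP-D3(BJ)/def2-SVP in the gas phase, in electronic energy, between the separate, relaxed molecules of the two sides.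

Now for the other levels, one name at a time. What does B3LYP/def2-SVP give? You find a 19.0 kcal/mol barrier at B3LYP/def2-SVP//B3LYP-D3(BJ)/def2-SVP in the gas phase, in electronic energy, above the separated molecules. Beside it stands a reaction energy of -48.8 kcal/mol at B3LYP/def2-SVP//B3LYP-D3(BJ)/def2-SVP in the gas phase, in electronic energy, between the separate, relaxed molecules of the two sides. Set against B3LYP-D3(BJ)/def2-SVP, B3LYP/def2-SVP//B3LYP-D3(BJ)/def2-SVP raises the barrier, counted from the separated molecules, by 10.0 kcal/mol; both barriers are in electronic energy in the gas phase.

Next, take a new name, PBE0-D3(BJ)/def2-SVP. Here you read an 8.7 kcal/mol barrier at PBE0-D3(BJ)/def2-SVP//B3LYP-D3(BJ)/def2-SVP in the gas phase, in electronic energy, above the separated molecules. The step as a whole comes to a reaction energy of -66.7 kcal/mol at PBE0-D3(BJ)/def2-SVP//B3LYP-D3(BJ)/def2-SVP in the gas phase, in electronic energy, between the separate, relaxed molecules of the two sides. Set against B3LYP-D3(BJ)/def2-SVP, PBE0-D3(BJ)/def2-SVP//B3LYP-D3(BJ)/def2-SVP moves the barrier, counted from the separated molecules, by 0.3 kcal/mol: the two values count as about the same; both barriers are in electronic energy in the gas phase.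

What happens when you change the basis set? With PBE0-D3(BJ)/def2-TZVP you have a 10.8 kcal/mol barrier at PBE0-D3(BJ)/def2-TZVP//B3LYP-D3(BJ)/def2-SVP in the gas phase, in electronic energy, above the separated molecules. Its partner number is a reaction energy of -63.1 kcal/mol at PBE0-D3(BJ)/def2-TZVP//B3LYP-D3(BJ)/def2-SVP in the gas phase, in electronic energy, between the separate, relaxed molecules of the two sides. Set against B3LYP-D3(BJ)/def2-SVP, PBE0-D3(BJ)/def2-TZVP//B3LYP-D3(BJ)/def2-SVP raises the barrier, counted from the separated molecules, by 1.8 kcal/mol; both barriers are in electronic energy in the gas phase.

One level remains, ωB97M-V/def2-TZVP. Its single point gives a 12.6 kcal/mol barrier at ωB97M-V/def2-TZVP//B3LYP-D3(BJ)/def2-SVP in the gas phase, in electronic energy, above the separated molecules. For the whole step, you now have a reaction energy of -61.5 kcal/mol at ωB97M-V/def2-TZVP//B3LYP-D3(BJ)/def2-SVP in the gas phase, in electronic energy, between the separate, relaxed molecules of the two sides. Set against B3LYP-D3(BJ)/def2-SVP, ωB97M-V/def2-TZVP//B3LYP-D3(BJ)/def2-SVP raises the barrier, counted from the separated molecules, by 3.6 kcal/mol; both barriers are in electronic energy in the gas phase.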